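`N#C[C:1]1=[CH:3][CH:9]=[CH:5]C1.N#C[C:8]#[C:6]C#N`

Two bonds have to be made: C1-C8 forms and C5-C6 forms. No bond is broken outright. C1 carries a cyano group and sits in the five-membered ring of `N#C[C:1]1=[CH:3][CH:9]=[CH:5]C1`, where C1, C3, C9 and C5 make up the chain of two double bonds. C8 and C6 are the two carbons of the triple bond in `N#C[C:8]#[C:6]C#N`, each with a cyano group of its own.

What happens to the bonds in between? C1-C3 drops to a single bond and so does C9-C5, while C3-C9 rises to a double bond. C8-C6 goes from triple to double as drawn. The product is `N#C[C@@:1]12C[C@@H:5]([CH:9]=[CH:3]1)[C:6](C#N)=[C:8]2C#N`, a bicycle in which the methylene group bridges C1 and C5. At the transition state the reacting atoms form a ring of six atoms.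

How high is the saddle point, and what exactly does that question ask? One geometry can carry several numbers. A convention comes ahead of all of them: the level is ωB97M-V/def2-TZVP//B3LYP-D3(BJ)/def2-SVP in the gas phase and the energies are given in electronic energy, unless something else is named; a barrier is counted from the separated molecules.

Under that convention, how high is the climb? For this cycloaddition the computed answer is a barrier of 16.1 kcal/mol in electronic energy above the separated molecules at ωB97M-V/def2-TZVP//B3LYP-D3(BJ)/def2-SVP in the gas phase.

From where else can one count? With the other starting point, the same saddle point stands at a barrier of 19.5 kcal/mol in electronic energy above the complex of the two partners at ωB97M-V/def2-TZVP//B3LYP-D3(BJ)/def2-SVP in the gas phase.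

How far apart do the two zeros lie at the level of the geometry itself? There, counted from the complex of the two partners the barrier in electronic energy at B3LYP-D3(BJ)/def2-SVP in the gas phase is 5.0 kcal/mol higher than counted from the separated molecules. One caution: in a basis of this size each partner borrows the other's basis functions once the two are close, which lowers the complex and the transition state by a few kcal/mol against the separated molecules (basis-set superposition).

What do other levels give for the same frozen structures? In the calculation, with the saddle point and the minima on both sides kept as optimised at B3LYP-D3(BJ)/def2-SVP, the barrier in electronic energy above the separated molecules in the gas phase comes to 12.3 kcal/mol at B3LYP-D3(BJ)/def2-SVP, 10.9 kcal/mol at B3LYP-D3(BJ)/6-31G(d), 14.7 kcal/mol at B3LYP-D3(BJ)/def2-TZVP, 18.5 kcal/mol at ωB97X-D/def2-TZVP and 16.1 kcal/mol at ωB97M-V/def2-TZVP.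

How does each of them stand against the geometry's own level? With another double-zeta basis, set against B3LYP-D3(BJ)/def2-SVP, B3LYP-D3(BJ)/6-31G(d)//B3LYP-D3(BJ)/def2-SVP lowers the barrier, counted from the separated molecules, by 1.4 kcal/mol, both in electronic energy in the gas phase. With the triple-zeta basis and the same functional, set against B3LYP-D3(BJ)/def2-SVP, B3LYP-D3(BJ)/def2-TZVP//B3LYP-D3(BJ)/def2-SVP raises the barrier, counted from the separated molecules, by 2.4 kcal/mol, both in electronic energy in the gas phase. With another functional, set against B3LYP-D3(BJ)/def2-SVP, ωB97X-D/def2-TZVP//B3LYP-D3(BJ)/def2-SVP raises the barrier, counted from the separated molecules, by 6.2 kcal/mol, both in electronic energy in the gas phase.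

What does a surrounding medium do to the number? For acetonitrile there are two models. In one, going from the gas phase to a conductor-like polarizable continuum model of acetonitrile at B3LYP-D3(BJ)/def2-SVP, in electronic energy, lowers the barrier, counted from the separated molecules, by 3.2 kcal/mol. In the other, going from the gas phase to the SMD (solvation model based on density) continuum model of acetonitrile at B3LYP-D3(BJ)/def2-SVP, in electronic energy, lowers the barrier, counted from the separated molecules, by 2.7 kcal/mol.

And toluene? With the first model, going from the gas phase to a conductor-like polarizable continuum model of toluene at B3LYP-D3(BJ)/def2-SVP, in electronic energy, lowers the barrier, counted from the separated molecules, by 1.6 kcal/mol. With the second, going from the gas phase to the SMD (solvation model based on density) continuum model of toluene at B3LYP-D3(BJ)/def2-SVP, in electronic energy, moves the barrier, counted from the separated molecules, by 0.2 kcal/mol, which counts as about the same.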